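Student: Which atoms of these two molecules react, what sits on them, and which bonds are new on the product side?

Tutor: Start with the groups on the reacting atoms of `[CH2:6]=[N+:7]=[N-:5].C[C:3](C)=[N:1]C(F)(F)F>>C[C:3]1(C)[CH2:6][N:7]=[N:5][N:1]1C(F)(F)F`: the imine has two methyl groups on C3 and a trifluoromethyl group on N1, and the diazo compound has two hydrogens on C6.

As drawn, from left to right, this step is a 1,3-dipolar cycloaddition of a diazo compound to an imine.

On the left stand two molecules. Diazomethane is a chain of three atoms, C6, N7 and N5, with a formal positive charge on N7 and a formal negative charge on N5. The imine has its double bond between C3 and N1. On the right stands one molecule, a ring of five atoms, and it carries no formal charges. Two bonds form: C6-C3 joins the methylene carbon to the imine carbon, and N5-N1 joins the terminal nitrogen of the diazo unit to the imine nitrogen. C6-N7 drops to a single bond, and C3-N1 drops to a single bond as well. In the product, C3 bears its two methyl groups beside its ring bonds to C6 and N1, and N1 bears the trifluoromethyl group beside its ring bonds to C3 and N5.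

The comparison is of electronic energies in the gas phase; reaction energies are differences between the separate, relaxed molecules of the two sides; the two levels differ in how the energy is computed, not in the structures: the geometries are those of B3LYP-D3(BJ)/def2-SVP.

This step's reaction energy reads -14.9 kcal/mol at B3LYP/def2-SVP and -21.5 kcal/mol at B3LYP-D3(BJ)/def2-SVP, a shift of -6.6 kcal/mol.

Within the class, over 68 counted steps, shifts run from -9.2 kcal/mol to -6.0 kcal/mol in eight cases of ten, with a median of -7.8 kcal/mol; this step is among those counted and lies inside that span.

On a further step of the class, take 7.8 kcal/mol off the value at B3LYP/def2-SVP, and the result estimates that step's reaction energy at B3LYP-D3(BJ)/def2-SVP, with a margin of 1.8 kcal/mol, as far as that span reaches from the median; the margin is on the shift between the two levels alone, not on how accurate either level is.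

Applied to this step, the rule turns -14.9 kcal/mol into -22.7 kcal/mol (less 7.8 kcal/mol), against -21.5 kcal/mol at B3LYP-D3(BJ)/def2-SVP; the difference, 1.2 kcal/mol, is inside the margin.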